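`CC(=O)OC[C:4](=[O:7])[CH:6]=[C:1]=[O:9].[CH:8]#[CH:3]`

What does exchanging the acetoxymethyl group on C4 for a chlorine do to the barrier of the ring closure with acetylene, and what differs at the transition state?

The acetoxymethyl member is drawn as `CC(=O)OC[C:4](=[O:7])[CH:6]=[C:1]=[O:9].[CH:8]#[CH:3]>>CC(=O)OC[c:4]1[o:7][cH:8][cH:3][c:1](=[O:9])[cH:6]1`, and the chloro member starts instead from `[O:9]=[C:1]=[CH:6][C:4](=[O:7])Cl` and ends at `[O:9]=[c:1]1[cH:3][cH:8][o:7][c:4](Cl)[cH:6]1`. In both, C4 carries the varied group, a double bond to O7 and a bond to C6, and C6 is joined to C1, which carries O9. Acetylene brings C3 and C8. O7-C8 and C1-C3 form. The product has a six-membered ring. C4 gets neither new bond: the varied group stands on an atom next to O7, one end of O7-C8, with one atom between it and C1.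

The forecaster reasoned that acetylene would leave the electrophilic work to the other molecule. It expected the chlorine on C4 to withdraw electrons by induction and to leave the carbonyl less stabilized in its starting form. The forecaster expected the acetoxymethyl group to act much as an alkyl group would and to leave the carbonyl more stabilized. The forecaster concluded that the chloro member would reach its transition state more easily. The forecaster reasoned that the one atom between C4 and C1 would keep the gap between the two barriers in bounds, and it guessed a figure for that gap.

Energies are given in electronic energy at ωB97M-V/def2-TZVP//B3LYP-D3(BJ)/def2-SVP in the gas phase, unless something else is named, and a barrier is counted from the separated molecules. The blind forecast that the chloro member would have the lower barrier does not hold: the barrier in electronic energy above the separated molecules at ωB97M-V/def2-TZVP//B3LYP-D3(BJ)/def2-SVP in the gas phase for the acetoxymethyl member, 22.5 kcal/mol, is lower than that for the chloro member, 24.2 kcal/mol. On the size of the gap, the blind forecast of 2.0 kcal/mol for the gap by which the chloro member would lie below the other, both barriers taken in electronic energy above the separated molecules at ωB97M-V/def2-TZVP//B3LYP-D3(BJ)/def2-SVP in the gas phase, came out 3.7 kcal/mol too large. From the acetoxymethyl member to the chloro member, the barrier in electronic energy above the separated molecules at ωB97M-V/def2-TZVP//B3LYP-D3(BJ)/def2-SVP in the gas phase of the chloro member lies 1.7 kcal/mol above that of the acetoxymethyl member. The barrier in electronic energy above the separated molecules at B3LYP-D3(BJ)/def2-SVP in the gas phase for the acetoxymethyl member, 15.9 kcal/mol, and that for the chloro member, 16.7 kcal/mol, are about the same.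

The transition states come next. For these structures, charges are IAO charges and bond orders are Wiberg bond orders in the IAO basis, at B3LYP-D3(BJ)/def2-SVP. The transition state is early in both members. The two members are about the same in the mean share of their change in bond order that the two forming bonds have made, the charge on C1, the charge on C8 and the charge on C3, all at the transition state. The bond to ask about now is O7-C8, the new bond at the atom next to C4. In the calculation, at the transition state of the chloro member, O7-C8 is less advanced than C1-C3. As for how evenly the bonds change, the synchronicity at the transition state of the acetoxymethyl member, 0.70, is larger than that at the transition state of the chloro member, 0.61. For the whole step, the reaction energy in electronic energy between the separate, relaxed molecules of the two sides at ωB97M-V/def2-TZVP//B3LYP-D3(BJ)/def2-SVP in the gas phase for the acetoxymethyl member, -56.4 kcal/mol, is lower than that for the chloro member, -47.4 kcal/mol. At the atom beside the changed group, the charge on O7 at the transition state of the acetoxymethyl member, -0.43 e, is more negative than that at the transition state of the chloro member, -0.39 e.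

Does the charge on O7 at the transition state go along with the barrier here?

In this pair the lower barrier in electronic energy above the separated molecules at ωB97M-V/def2-TZVP//B3LYP-D3(BJ)/def2-SVP in the gas phase goes with the more negative charge on O7 at the transition state.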